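`C/[CH:8]=[N+:1](/C)[O-:5].FC(F)(F)C[C:3]#[CH:2]>>C[C@@H:8]1[N:1](C)[O:5][CH:2]=[C:3]1CC(F)(F)F`

`C/[CH:8]=[N+:1](/C)[O-:5].FC[C:3]#[CH:2]>>C[C@H:8]1[N:1](C)[O:5][CH:2]=[C:3]1CF`

Taken from left to right as drawn, each of the two reactions is a 1,3-dipolar cycloaddition of a nitrone to an alkyne.

Same in both reactions: the nitrone on the left-hand side, with C8 double-bonded to N1, O5 on N1, one methyl group each on C8 and N1, a formal plus on N1 and a formal minus on O5. Its partner on that side is a terminal alkyne, C3 triple-bonded to C2, with C2 carrying hydrogen and C3 carrying a methylene carbon. On the right-hand side each reaction has one molecule, a five-membered ring running C8, N1, O5, C2, C3 and back to C8. Two new bonds: C8-C3 forms and O5-C2 forms. C8-N1 drops to a single bond. C3-C2 is a triple bond on the left and a double bond on the right. The formal charges on N1 and O5 are gone, and C8 now has four single bonds. The one change of group: that methylene carbon bears a fluorine atom in the fluoro member and a trifluoromethyl group in the trifluoromethyl member. Neither group stands on an atom whose bonds change. On both sides the methylene carbon separates it from C3, which on the right is a ring atom.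

Only the level changes; the reaction energies stay electronic and in the gas phase; structures are not part of the comparison: reactants and products are those optimised at B3LYP-D3(BJ)/def2-SVP for both levels; lower means more negative or less positive, and a lower member is named only where the two differ by more than 1.0 kcal/mol; for both members the reaction energy is taken between the separate, relaxed molecules of the two sides, right-hand side less left-hand side.

The reaction energies at B3LYP-D3(BJ)/def2-SVP are -50.5 kcal/mol (the trifluoromethyl member) and -51.7 kcal/mol (the fluoro member): a difference of 1.2 kcal/mol, and the fluoro member lies lower.

Taken at ωB97M-V/def2-TZVP, the reaction energy is -50.0 kcal/mol in the trifluoromethyl member's case and -50.8 kcal/mol in the fluoro member's; the two differ by 0.8 kcal/mol: too close to call.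

On paper, the fluoro member's reaction forwards and the trifluoromethyl member's backwards add up to an exchange, whose energy is the fluoro member's reaction energy less the trifluoromethyl member's.

The shifts from B3LYP-D3(BJ)/def2-SVP to ωB97M-V/def2-TZVP are +0.5 kcal/mol (the trifluoromethyl member) and +0.9 kcal/mol (the fluoro member): the difference goes from -1.2 kcal/mol to -0.8 kcal/mol, a change of 0.4 kcal/mol.

For this class the count runs over 474 pairs, which draw on 451 reactions: the median sizes are 1.0 kcal/mol for the shift of a reaction energy and 0.7 kcal/mol for the change of a difference; in eight pairs out of ten the change stays at 1.9 kcal/mol or less; for the 310 pairs that can be ranked at B3LYP-D3(BJ)/def2-SVP, the ranking at ωB97M-V/def2-TZVP is the same in 280, reversed in 1 and too close to call in 29; the pairs counted for the class include this pair.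

For a pair of the class that was not counted, take the difference at ωB97M-V/def2-TZVP to be its value at B3LYP-D3(BJ)/def2-SVP: within 1.9 kcal/mol of that value eight times out of ten; the lower member stays the lower in 280 of 310 pairs that can be ranked; one reaction energy alone shifts by 1.0 kcal/mol in the median, more than the 0.7 kcal/mol of a difference but short of double; whether either level is right in itself, these counts do not say.

The rule, applied to this pair, misses by 0.4 kcal/mol, within the 1.9 kcal/mol allowed; the fluoro member lies lower at B3LYP-D3(BJ)/def2-SVP, while at ωB97M-V/def2-TZVP no lower member can be named.

How often such an estimate holds was counted on some computed cases of the class; for further cases it may hold less often.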